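`C[N:2]1C[C@@H]2[C@@H](CN(C2)/C(=N/[H])c2[nH]c3c(c(C)c(cc3)F)n2)C1.[CH3:1][Br:9]`

Two bonds decide this step, N2-C1 and C1-Br9, both labelled in the drawing: `C[N:2]1C[C@@H]2[C@@H](CN(C2)/C(=N/[H])c2[nH]c3c(c(C)c(cc3)F)n2)C1.[CH3:1][Br:9]>>c1c(c(C)c2c(c1)[nH]c(n2)/C(N1C[C@@H]2[C@@H](C[N+:2]([CH3:1])(C)C2)C1)=N\[H])F.[Br-:9]`. N2-C1 forms and C1-Br9 breaks. N2 is the amine nitrogen that bears a methyl group, and C1 is the carbon of the bromomethane. In the product N2 has four bonds to carbon and a positive formal charge, and Br9 is bromide with a negative one. The change drawn is an SN2 attack on an alkyl halide by a tertiary amine.

What remains open is the height of the saddle point between the two sides. Is there one height to quote? Which kind of energy does a quoted figure use, and from what is it counted?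

One figure has to come before the others, and its terms have to be named. Throughout, barriers count from the separate molecules, as gas-phase electronic energy, if nothing else is said. The energies and coordinates were computed with a neural network potential named OrbMol v2. Here the step has a 14.2 kcal/mol barrier, in electronic energy, above the isolated molecules. The barrier is that of one initial conformer.

What does that figure become once the vibrations count? Free energy here brings in the low modes. In the treatment after Grimme, the entropy of each vibration lies between that of a harmonic oscillator and that of a free rotor, the softer vibrations lying closer to the rotor, while zero-point energy and enthalpy remain harmonic. The barrier counted from the separated molecules goes up by 13.7 kcal/mol as free energy (1 atm, 298 K, low modes treated after Grimme) takes the place of electronic energy. The step then has a 27.9 kcal/mol barrier, in free energy, above the separated molecules.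

Is the zero fixed as well? The two partners can be counted apart, or from the minimum they form with each other, and that gives the same saddle point a second zero. Against that second zero the step has a 23.3 kcal/mol barrier, in electronic energy, above the partners' complex. The electronic barrier is 9.1 kcal/mol higher from the two partners' complex than from the separate molecules. Its free-energy counterpart is a 24.9 kcal/mol barrier, in free energy, above the partners' complex. The potential mimics ωB97M-V/def2-TZVPD.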